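How high a barrier stands between the methanethiolate and the carbon-carbon double bond of this unsaturated ketone? The step as drawn is `c1(OC[C@]23O[C@H](CC2)C([C@@H]3/[CH:9]=[CH:8]/C(C)=O)(C)C)ccc(cc1)OC.C[S-:1]>>c1c(ccc(c1)OC)OC[C@@]12CC[C@@H](O1)C(C)(C)[C@@H]2[C@@H:9](/[CH:8]=C(\C)[O-])[S:1]C`. The reaction is a conjugate addition of a thiolate to an unsaturated carbonyl compound.

The structures come first. In the reactants the formal negative charge stands on S1, the sulfur of the methanethiolate, which also bears a methyl group. In the substrate C9 and C8 are joined by a double bond, and C8 is bonded to the carbonyl carbon of the acetyl group. C9 carries one hydrogen and is bonded to a carbon of the oxygen-bridged bicyclic framework. That ring carbon has two carbon neighbours in the framework: one bears two methyl groups, and the other is a bridgehead that holds the methylene group of the aryl ether arm. In the product C9-S1 forms and C9-C8 turns into a single bond. C9 then bears S1, a hydrogen, the ring carbon and C8. The formal negative charge stands on the oxygen of the former carbonyl group, and C8 is doubly bonded to the carbon that carries this oxygen. The origin of both energies and geometries is a neural network potential named OrbMol v2. The potential approximates ωB97M-V/def2-TZVPD. A small network trained on related steps at the potential's target DFT level corrected both geometries and energies.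

At the saddle point, how long is C9-S1, and what has become of C9-C8? The optimised saddle point shows C9-S1 of length 2.45 Å in the transition state; beside it stands C9-S1 at 1.98 Å at the path's end. In what comes next, GFN2-xTB yielded both the charges and the Wiberg bond orders. How much bonding do these atoms share? The calculation gives C9-S1 with a bond order of 0.38 in the transition structure, alongside C9-C8 with a bond order of 1.50. And which partner gives electrons? The methanethiolate has given up electron density at the transition state, and the substrate has taken up electron density at the transition state.

That leaves the height of the step. For the energies, gas-phase electronic energy is meant, counted from the two partners' complex. The calculation gives the step a 1.4 kcal/mol barrier. Where does the step end? Computed, it has an energy of reaction of -0.8 kcal/mol, from the first minimum to the last. The barrier starts from one arrangement and conformer of the partners, and a lower one is not ruled out. One barrier of the step, forward or back, lies near the error of the method. The saddle point lies below the separated partners.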